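Question: how far along its path does the saddle point of this step lie, and where does that place the step among others of its class?

The nitrone `C=CC[N+:5](=[CH2:2])[O-:6]` carries an allyl group on N5, and the two other atoms on N5 are the reacting ends of the molecule. C2 is a bare methylene end: beside N5 it bears two hydrogens and no other group. O6 is a terminal oxygen with a formal negative charge, and N5 has the formal positive charge. The alkene `O=C1OC[CH:8]=[CH:7]1` is an unsaturated lactone whose ring holds five atoms. Its double bond lies inside that ring, and C7 and C8 each bear one hydrogen. C7 sits next to the carbonyl carbon of the lactone. C8 sits next to the ring methylene carbon, which in turn is joined to the ring oxygen. The carbonyl group thus stands on one alkene carbon, and the oxygen-bearing methylene on the other. The product as drawn is `C=CC[N:5]1[CH2:2][C@H:8]2COC(=O)[C@H:7]2[O:6]1`.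

The step drawn here, read from left to right, is a 1,3-dipolar cycloaddition of a nitrone to an alkene.

Two bonds form in this step, C2-C8 and O6-C7. The methylene end of the nitrone therefore joins the alkene carbon next to the ring methylene, and the oxygen of the nitrone joins the alkene carbon next to the carbonyl group. C2-N5 drops to a single bond, and C8-C7 drops to a single bond. The product is an isoxazolidine fused to the lactone, and the two rings share C8 and C7. The formal charges of the nitrone are gone in the product, where N5 is a neutral ring nitrogen that still carries the allyl group. The double bond of the allyl group, the carbonyl group and the ring oxygen of the lactone appear unchanged on the right-hand side. C7 and C8 each keep one hydrogen and are drawn as stereocentres in the product. At the saddle point the reacting atoms C2, C8, C7, O6 and N5 form a ring of five atoms, and the shape of the transition state is exo.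

A bond's progress is the share made of its change in Wiberg bond order from end to end of the path; the energies, electronic, in the gas phase, at B3LYP-D3(BJ)/def2-SVP, count from the complex of the two partners. The barrier comes to 12.0 kcal/mol, the reaction energy to -19.4 kcal/mol. The saddle point in numbers: C2-C8 2.08 Å (bond order 0.46) and O6-C7 2.15 Å (bond order 0.33). The 415 steps of its class, computed alike, have a median of 39% for how far the two forming bonds have come at the saddle point, and eight of ten lie between 30% and 42%; here it is 40% on the mean: this step lies inside that span. Cut in two at their median reaction energy, -20.9 kcal/mol, these steps part so: the more downhill half has its saddle points at a median of 37%, the other half at 41%: in this class the bonds have come less far at the saddle points of the more downhill steps; this step is of the less downhill half. Beside two other classes computed alike, from the most downhill on, each with its median reaction energy and the median of how far the bonds have come at its saddle points: a 1,3-dipolar cycloaddition of an azide to an alkyne, 145 steps: -66.6 kcal/mol, 22%; this step's class, 415 steps: -20.9 kcal/mol, 39%; a retro-hetero-Diels-Alder loss of carbon dioxide from a 3,6-dihydro-2-pyranone to a diene, 409 steps: -0.4 kcal/mol, 53%. Eight of ten or more of the steps of this step's class keep within 9 points of its median; allow for as much on a next step of the class; less far the more downhill that next step is.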